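How far can the barrier to opening a three-membered ring move when you change nothing but a group on the opposite side of a benzene ring?

Start with a structure that you can read for yourself, `N#C[C:4]1(C#N)[CH2:9][N:5]1c1ccc(-c2ccccc2F)cc1`. Every reactant in this series contains a three-membered ring of one nitrogen and two carbons. C4 is the ring carbon that carries two cyano groups, C9 is the ring methylene, and N5 is the ring nitrogen, which also bears a benzene ring. Now look at the whole step: `N#C[C:4]1(C#N)[CH2:9][N:5]1c1ccc(-c2ccccc2F)cc1>>N#C[C-:4](C#N)[N+:5](c1ccc(-c2ccccc2F)cc1)=[CH2:9]`. C4-C9 breaks and N5-C9 rises to a double bond. The ring is gone, and the open form carries a formal plus charge on N5 and a formal minus charge on C4. All six members make this same change at the same three atoms.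

What differs from member to member? You find one group, and it always stands at the position of the benzene ring opposite N5. It touches none of the three reacting atoms. Sort the groups by the atom that joins them to the ring. In `N#CC1(C#N)CN1c1ccc(C2CCC2)cc1` and `CCCc1ccc(N2CC2(C#N)C#N)cc1`, the cyclobutyl and propyl members, that atom is a saturated carbon. In `N#CC1(C#N)CN1c1ccc(C=O)cc1` and `N#CC1(C#N)CN1c1ccc(C(=O)C(F)(F)F)cc1`, the formyl and trifluoroacetyl members, it is a carbonyl carbon. The 2-fluorophenyl member joins through a carbon of a second benzene ring, and in `N#CC1(C#N)CN1c1ccc(OC(F)(F)F)cc1`, the trifluoromethoxy member, the joining atom is oxygen.

That leaves you with three questions. How high is each barrier? Which other quantity changes from member to member along with it? And what does the transition state look like in each case?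

Before any energy, you need the convention: energies are given in electronic energy at ωB97M-V/def2-TZVP//B3LYP-D3(BJ)/def2-SVP in the gas phase, unless something else is named, and a barrier is counted from the reactant at its lowest located minimum.

Take the saturated carbon pair. The barrier in electronic energy above the reactant at its lowest located minimum at ωB97M-V/def2-TZVP//B3LYP-D3(BJ)/def2-SVP in the gas phase for the cyclobutyl member, 32.1 kcal/mol, and that for the propyl member, 32.2 kcal/mol, are about the same.

Next come the members joined through the second benzene ring and through oxygen. The barrier in electronic energy above the reactant at its lowest located minimum at ωB97M-V/def2-TZVP//B3LYP-D3(BJ)/def2-SVP in the gas phase for the 2-fluorophenyl member, 32.4 kcal/mol, and that for the trifluoromethoxy member, 32.7 kcal/mol, are about the same.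

What about the carbonyl pair? The barrier in electronic energy above the reactant at its lowest located minimum at ωB97M-V/def2-TZVP//B3LYP-D3(BJ)/def2-SVP in the gas phase for the formyl member, 33.1 kcal/mol, and that for the trifluoroacetyl member, 33.5 kcal/mol, are about the same.

And how wide is the whole spread? The calculation finds a range of 1.4 kcal/mol between the lowest and the highest value of the barrier in electronic energy above the reactant at its lowest located minimum at ωB97M-V/def2-TZVP//B3LYP-D3(BJ)/def2-SVP in the gas phase in the series.

Now set the two sides of the step against each other, the closed ring and the open form with its two formal charges. In rising order of the reaction energy in electronic energy between the separate, relaxed molecules of the two sides at ωB97M-V/def2-TZVP//B3LYP-D3(BJ)/def2-SVP in the gas phase: the propyl member, 5.8 kcal/mol, and the cyclobutyl member, 5.9 kcal/mol, and the 2-fluorophenyl member, 6.4 kcal/mol, and the trifluoromethoxy member, 6.7 kcal/mol, about the same; the formyl member, 8.2 kcal/mol, and the trifluoroacetyl member, 9.0 kcal/mol, about the same.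

Your next quantity lies at the saddle point, and for that you need one definition: by bond order is meant the Wiberg bond order in the IAO basis, at B3LYP-D3(BJ)/def2-SVP. Where does the saddle point stand on the path? The transition state is central in all six members.

How far has C4-C9 come there? Go through the groups as you sorted them. For the saturated carbon pair, C4-C9 stands at 57% of its change in bond order at the transition state of the cyclobutyl member, and C4-C9 stands at 57% of its change in bond order at the transition state of the propyl member. For the pair with the second benzene ring and the oxygen, C4-C9 stands at 58% of its change in bond order at the transition state of the 2-fluorophenyl member, and C4-C9 stands at 58% of its change in bond order at the transition state of the trifluoromethoxy member. For the carbonyl pair, C4-C9 stands at 58% of its change in bond order at the transition state of the formyl member, and C4-C9 stands at 59% of its change in bond order at the transition state of the trifluoroacetyl member.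

Finally, you can ask for the distance itself. For the saturated carbon pair you find C4-C9 measuring 2.00 Å at the transition state of the cyclobutyl member and C4-C9 measuring 2.00 Å at the transition state of the propyl member. For the pair with the second benzene ring and the oxygen you find C4-C9 measuring 2.00 Å at the transition state of the 2-fluorophenyl member and C4-C9 measuring 2.01 Å at the transition state of the trifluoromethoxy member. For the carbonyl pair you find C4-C9 measuring 2.02 Å at the transition state of the formyl member and C4-C9 measuring 2.03 Å at the transition state of the trifluoroacetyl member.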